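How high is the barrier to turning this amide about its carbon-nitrogen bond? Here is the drawing: `c1c(O[CH2:8][C:7](=[O:6])[N:3]([CH2:5][c:2]2nccc[cH:4]2)[CH2:1]C)ccc(C)c1`. Reading it, N3 carries an ethyl group through C1 and a pyridine ring through the methylene C5, and C5 joins that ring at C2, the carbon beside the ring nitrogen. C7 is the carbonyl carbon, with O6 on it, and its other neighbour, the methylene C8, leads to an oxygen on a benzene ring that has a methyl group at the opposite corner. The moving part is C7-N3. What happens here is a rotation about the bond from carbon to nitrogen in a tertiary amide. Start and end look alike on paper, with the same atoms bonded the same way. OrbMol v2 (a neural network potential) produced both energies and geometries.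

The forecaster saw only this drawing and reasoned from the amide bond. The forecaster took C7-N3 to have partial double character, with electron density from N3 flowing into the carbonyl, and saw that turning the bond broke that overlap, leaving N3 pyramidal at the saddle with its substituents roughly perpendicular to the carbonyl plane. That loss set the barrier, and in the gas phase, with no surroundings to stabilise the polar planar form, it looked like the usual value for a simple tertiary amide. The aryloxy oxygen on C8 seemed to pull electrons and push the barrier up a little, while the two fairly bulky groups on N3 crowded the planar minimum and brought it down a little, and the forecaster let these roughly cancel. The axis was pictured stretching toward a single bond at the saddle as the overlap went. The two end forms differed only in which group lay beside O6, and both groups attach through a methylene, so the forecaster weighed a mild attraction between the electron-poor C5 and O6 against repulsion from the pyridine nitrogen and lost ring contacts with the aryloxymethylene side. That came out as a near tie, with the end slightly higher.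

Now the calculation. Barriers start from the starting form, in gas-phase electronic energy. The molecule faces a climb of 22.6 kcal/mol to the saddle point. The barrier comes from one initial conformer. On the barrier the forecaster gave 16.8 kcal/mol, which is 5.8 kcal/mol too low. The end lies 1.8 kcal/mol above the start, which leaves 20.8 kcal/mol for the reverse step. For end minus start the guess came to 0.3 kcal/mol, 1.5 kcal/mol too low. The potential imitates ωB97M-V in def2-TZVPD.

On to the geometry. C7-N3 goes from 1.36 Å through 1.42 Å in the transition state to 1.35 Å. The guess for the axis at the saddle point, 1.44 Å, proved 0.02 Å too long. The angle sum at N3 moves from 358° through about 350° in the transition state to 359°. At the saddle point C7-O6 measures 1.21 Å; it is 1.22 Å in the form it leaves and 1.23 Å in the form it reaches. C7-C8 keeps the value 1.53 Å from start to end.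

Then the groups on N3. C1 and C5 trade places: C1 is on the side of O6 in the form it leaves, C5 in the form it reaches. The dihedral angle O6-C7-N3-C1 is about 0° in the form it leaves, 67° at the saddle point and about 165° in the form it reaches. The dihedral angle O6-C7-N3-C5 is about 165° in the form it leaves, -75° at the saddle point and about -5° in the form it reaches. At the saddle point both groups on N3 lean toward O6, one on each face of the carbonyl plane. C5-C2 turns as well on the way, and the dihedral angle N3-C5-C2-C4 passes from about -30° through -81° at the transition state to about -70°. Just one of the two paths over the top was computed.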